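How high is the barrier of the step `C[Si](C)(C)O/[CH:1]=[CH:3]/[CH2:5][O:9][C:8](C)=[CH2:7]>>C[Si](C)(C)O[C@@H:1]([CH2:7][C:8](C)=[O:9])[CH:3]=[CH2:5]`, and how does that number depend on the kind of energy and the level of theory?

C1 carries the silyloxy group, whose silicon bears three methyl groups, and C1 is joined by a double bond to C3. C3 is bound to the methylene carbon C5, and C5 is bound to O9. O9 sits on C8, which carries a methyl group and a double bond to the methylene end C7. C7-C1 forms and O9-C5 breaks. C8-O9 rises to a double bond and C5-C3 rises to a double bond. C7-C8 drops to a single bond and C3-C1 drops to a single bond. The reacting atoms form a ring of six atoms at the transition state, in a boat shape.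

As drawn, from left to right, this step is a Claisen-type [3,3]-sigmatropic rearrangement of an allyl vinyl or allyl aryl ether, sulfide or amine.

From these structures the forecaster reasoned that the step would trade a carbon-oxygen sigma bond and a carbon-carbon pi bond for a carbon-carbon sigma bond and a strong carbonyl pi bond. It thought that a ketone carbonyl at C8 would make the product more stable. It expected the silyloxy group to lose its conjugation with the double bond as C1 became saturated. The forecaster concluded that the step should run downhill and that the oxygen on C1 would reduce the gain. For the barrier, the forecaster argued that a boat shape should pay a penalty through eclipsing along the forming and breaking bonds. It reasoned that the methyl group on C8 and the silyloxy group on C1 would loosen the breaking bond and lower the barrier a little.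

The setting, unless another is named: electronic energy, ωB97M-V/def2-TZVP//B3LYP-D3(BJ)/def2-SVP, the gas phase, with a barrier measured from the reactant at its lowest located minimum. The calculation gives a 34.0 kcal/mol barrier in electronic energy above the reactant at its lowest located minimum at ωB97M-V/def2-TZVP//B3LYP-D3(BJ)/def2-SVP in the gas phase. The blind forecast of 31.0 kcal/mol for the barrier in electronic energy above the reactant at its lowest located minimum at ωB97M-V/def2-TZVP//B3LYP-D3(BJ)/def2-SVP in the gas phase was 3.0 kcal/mol too low.

Zero-point energy is the vibrational energy that a molecule keeps even in its lowest vibrational state. The next kind of energy brings a 32.2 kcal/mol barrier in electronic energy with zero-point energy above the reactant at its lowest located minimum at ωB97M-V/def2-TZVP//B3LYP-D3(BJ)/def2-SVP in the gas phase. The barrier, counted from the reactant at its lowest located minimum, falls by 1.8 kcal/mol when electronic energy with zero-point energy takes the place of electronic energy at B3LYP-D3(BJ)/def2-SVP in the gas phase. Enthalpy comes next, with a 31.9 kcal/mol barrier in enthalpy above the reactant at its lowest located minimum at ωB97M-V/def2-TZVP//B3LYP-D3(BJ)/def2-SVP in the gas phase. The barrier, counted from the reactant at its lowest located minimum, falls by 2.1 kcal/mol when enthalpy takes the place of electronic energy at B3LYP-D3(BJ)/def2-SVP in the gas phase. The harmonic treatment yields a 33.7 kcal/mol barrier in free energy (harmonic, 1 atm) above the reactant at its lowest located minimum at ωB97M-V/def2-TZVP//B3LYP-D3(BJ)/def2-SVP in the gas phase. The barrier, counted from the reactant at its lowest located minimum, moves by 0.3 kcal/mol when free energy (harmonic, 1 atm) takes the place of electronic energy at B3LYP-D3(BJ)/def2-SVP in the gas phase: the two values count as about the same. The treatment of the low modes brings a 33.0 kcal/mol barrier in free energy (low modes after Grimme, 1 atm) above the reactant at its lowest located minimum at ωB97M-V/def2-TZVP//B3LYP-D3(BJ)/def2-SVP in the gas phase. The standard state enters through a 33.7 kcal/mol barrier in free energy (harmonic, 1 M) above the reactant at its lowest located minimum at ωB97M-V/def2-TZVP//B3LYP-D3(BJ)/def2-SVP in the gas phase and a 33.0 kcal/mol barrier in free energy (low modes after Grimme, 1 M) above the reactant at its lowest located minimum at ωB97M-V/def2-TZVP//B3LYP-D3(BJ)/def2-SVP in the gas phase.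

Now the level of theory. With the saddle point and the minima on both sides kept as optimised at B3LYP-D3(BJ)/def2-SVP, the barrier in electronic energy above the reactant at its lowest located minimum in the gas phase comes to 27.5 kcal/mol at B3LYP-D3(BJ)/def2-SVP, 25.8 kcal/mol at B3LYP-D3(BJ)/def2-TZVP, 31.4 kcal/mol at PBE0-D3(BJ)/def2-SVP, 33.3 kcal/mol at ωB97X-D/def2-TZVP and 34.0 kcal/mol at ωB97M-V/def2-TZVP. Taken one at a time, going from B3LYP-D3(BJ)/def2-SVP to B3LYP-D3(BJ)/def2-TZVP//B3LYP-D3(BJ)/def2-SVP, in electronic energy in the gas phase, lowers the barrier, counted from the reactant at its lowest located minimum, by 1.7 kcal/mol. In the same comparison, going from B3LYP-D3(BJ)/def2-SVP to PBE0-D3(BJ)/def2-SVP//B3LYP-D3(BJ)/def2-SVP, in electronic energy in the gas phase, raises the barrier, counted from the reactant at its lowest located minimum, by 3.9 kcal/mol. The last of the series is this: going from B3LYP-D3(BJ)/def2-SVP to ωB97X-D/def2-TZVP//B3LYP-D3(BJ)/def2-SVP, in electronic energy in the gas phase, raises the barrier, counted from the reactant at its lowest located minimum, by 5.8 kcal/mol.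

Where the step leads comes at the end. The step has a reaction energy of -19.9 kcal/mol in electronic energy between the reactant and the product, each at its lowest located minimum at ωB97M-V/def2-TZVP//B3LYP-D3(BJ)/def2-SVP in the gas phase. The blind forecast of -17.0 kcal/mol for the reaction energy in electronic energy between the reactant and the product, each at its lowest located minimum at ωB97M-V/def2-TZVP//B3LYP-D3(BJ)/def2-SVP in the gas phase was 2.9 kcal/mol too high. The path shows a reaction energy of -15.3 kcal/mol in electronic energy between the minima at the two ends of the path at ωB97M-V/def2-TZVP//B3LYP-D3(BJ)/def2-SVP in the gas phase. The path also shows a reaction energy of -13.2 kcal/mol in electronic energy between the minima at the two ends of the path at B3LYP-D3(BJ)/def2-SVP in the gas phase.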